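`O=[C:2]=[CH:8]F.O=[C:9]=[CH:3]Br`

Bonds to sort out: C8-C9 forms, C2-C3 forms, C8-C2 drops to a single bond, and C3-C9 drops to a single bond, all in `O=[C:2]=[CH:8]F.O=[C:9]=[CH:3]Br>>O=[C:2]1[C@@H:8](F)[C:9](=O)[C@H:3]1Br`. Nothing breaks outright, and all four bonds on that list join carbon to carbon. The left partner is fluoroketene: C2 carries a double bond to oxygen and a double bond to C8, and C8 carries one hydrogen and the fluorine. The right partner is bromoketene, with the same layout: C9 carries the oxygen and is double-bonded to C3, and C3 carries one hydrogen and the bromine.

Which carbons pair up? Each new bond joins a carbonyl carbon of one partner to the halogen-bearing carbon of the other: C8 goes to C9, and C3 goes to C2. Walk around the product: C2, C8, C9, C3 and back to C2, a four-membered ring, drawn as a cyclobutane with two ketone groups. C2 and C9 share no bond, and neither do C8 and C3, so each carbonyl carbon has both halogen-bearing carbons as its ring neighbours. Count neighbours atom by atom: C2 and C9 each go from two to three, C8 and C3 each go from three to four. Both carbon-oxygen double bonds are drawn on each side of the arrow, and the fluorine, the bromine and the two hydrogens stay on the carbons that carried them. The product holds every atom of the two partners, with nothing lost along the way. The drawing also fixes the configuration at C8 and at C3, the two carbons that gain a fourth neighbour.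

What remains to ask is how high the saddle point stands between the pair and the ring. Each number in a solvent rests on single points at the gas-phase geometries, in electronic energy at B3LYP-D3(BJ)/def2-SVP, and is set against the gas phase; the barrier is counted from the complex of the two partners; up to 0.5 kcal/mol counts as about the same. The calculation gives a barrier of 11.7 kcal/mol in the gas phase. Acetonitrile lowers the barrier by 5.7 kcal/mol in the conductor-like model and lowers it by 6.9 kcal/mol in SMD. Toluene lowers the barrier by 2.9 kcal/mol in the conductor-like model and lowers it by 3.2 kcal/mol in SMD. Acetonitrile leaves the barrier 2.8 kcal/mol below where toluene leaves it, both in the conductor-like model. The charges are IAO charges. As drawn, the labelled atoms are the carbonyl carbons C2 and C9 and the halogen-bearing carbons C8 and C3, and at them C8-C9 forms, C2-C3 forms, C8-C2 drops to a single bond and C3-C9 drops to a single bond. At the transition state the labelled atoms bear about as much charge, signs aside, as at the reactant end of the path. Of every 100 steps computed alike whose labelled atoms bear about as much charge, signs aside, at the transition state, acetonitrile in the conductor-like model lowers the barrier in 51, leaves it about the same in 33 and raises it in 16: this step is one of the 51 with the lower barrier; in SMD acetonitrile lowers this step's barrier.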